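The forecaster had before it the two drawn structures, the list of bonds that change, and nothing numerical. The reactant `C#[C:5][C:7](N)(C=C)[C-:9]=[NH2+:2]` carries a formally negative C9 next to a formally positive N2. Its neighbour C7 is a quaternary carbon that bears an amino group, a vinyl group and the alkynyl carbon C5. In the product `C#[C:5]/[C:9]([NH2:2])=[C:7](\N)C=C` the alkynyl group stands on C9. The C9-C5 bond forms, the C7-C5 bond breaks, and C7-C9 rises to a double bond while C9-N2 drops to a single bond. No energy, no distance and no geometry of the saddle point was available to the forecaster.

From these drawings the forecaster reasoned that the reactant is best pictured as an amino-substituted carbene at C9. It thought that the migrating carbon would bridge C7 and C9 in a three-centre arrangement. The forecaster argued that an alkynyl group should migrate well, and that the amino and vinyl groups on C7 should help as the bond to C5 loosens. Against this, the forecaster judged that the nitrogen next to C9 would make that carbon reluctant to accept a new bond, which should raise the barrier. Weighing these influences, it expected a barrier of middling height. The forecaster assumed that turning a carbene into a conjugated alkene would release much energy, so that the transition state should come early. It therefore expected the breaking bond to be only somewhat stretched and the forming bond to be still long, with C5 expected closer to its origin than to its destination.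

The geometry comes before the energies. Three of the labelled atoms, C5, C7 and C9, form a ring at the saddle point, and the changing bond C9-N2 lies outside it. For the bond being made, the optimised structure has C9-C5 at 1.67 Å at the transition state; the forecast of 2.05 Å for C9-C5 came out 0.38 Å too long. The same bond ends as C9-C5 at 1.43 Å at the product end of the path. The bond being given up starts as C7-C5 at 1.48 Å at the reactant end of the path, and the saddle point shows C7-C5 at 1.61 Å at the transition state. On that distance, the forecast of 1.85 Å for C7-C5 came out 0.24 Å too long.

How far each bond has come is a question of bond orders, and here charges are IAO charges and bond orders are Wiberg bond orders in the IAO basis, at B3LYP-D3(BJ)/def2-SVP. The three-membered arrangement has a C9-C5 bond order of 0.63 at the transition state and a C7-C5 bond order of 0.70. Expressed as progress, C9-C5 has made 55% of its change in bond order, whereas C7-C5 has made 31% of its change in bond order. On average the two forming and breaking bonds stand at 43% of their change in bond order. As for the place of the saddle point on the path, the blind forecast that the transition state would be early does not hold: the transition state is central.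

There remain the energies, and a convention is needed: energies are given in electronic energy at ωB97M-V/def2-TZVP//B3LYP-D3(BJ)/def2-SVP in the gas phase, unless something else is named, and a barrier is counted from the minimum at the reactant end of the path. Between its two ends the step has a reaction energy in electronic energy between the minima at the two ends of the path at ωB97M-V/def2-TZVP//B3LYP-D3(BJ)/def2-SVP in the gas phase that comes to -41.3 kcal/mol. The climb to the bridged structure is a barrier in electronic energy above the minimum at the reactant end of the path at ωB97M-V/def2-TZVP//B3LYP-D3(BJ)/def2-SVP in the gas phase that comes to 26.7 kcal/mol. The blind forecast of 18.0 kcal/mol for the barrier in electronic energy above the minimum at the reactant end of the path at ωB97M-V/def2-TZVP//B3LYP-D3(BJ)/def2-SVP in the gas phase came out 8.7 kcal/mol too low.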